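As drawn in `[CH3:3][OH:4].COC/[N:5]=[CH:6]/c1ccccc1>>[CH2:3]=[O:4].COC[NH:5][CH2:6]c1ccccc1`, carbon C3 of the alcohol bears three hydrogens, H3 among them, and its oxygen O4 bears H4, while the imine has a methoxymethyl group on N5 and a phenyl ring and one hydrogen on C6. The step drawn here, read from left to right, is an uncatalysed transfer of two hydrogens from an alcohol to an imine. The alcohol, `[CH3:3][OH:4]`, is methanol: one carbon joined to a hydroxyl group, with hydrogens as its only other substituents. The imine, `COC/[N:5]=[CH:6]/c1ccccc1`, is built around a double bond between C6 and N5. C6 is joined directly to a benzene ring of six carbon atoms, and that ring carries no further substituent. N5 is joined to a methylene carbon, and this carbon bears a methoxy group, so an ether oxygen stands two bonds from N5. All four species are drawn neutral. Two bonds break, H3-C3 and O4-H4, both in the alcohol. Two bonds form, H3-C6 and H4-N5, both at the atoms of the imine double bond. The hydrogen taken from carbon thus ends on carbon, and the hydrogen taken from oxygen ends on nitrogen. In the same step, C3-O4 rises to a double bond and C6-N5 drops to a single bond. The products are formaldehyde, `[CH2:3]=[O:4]`, and the secondary amine `COC[NH:5][CH2:6]c1ccccc1`, in which N5 now bears the former H4 and C6 now bears the former H3 as a second hydrogen beside the phenyl ring. Counted from the separated molecules: electronic energies, gas phase, geometries from B3LYP-D3(BJ)/def2-SVP throughout. +5.1 kcal/mol: by so much this step's barrier moves from B3LYP-D3(BJ)/def2-SVP, 20.5 kcal/mol, to B3LYP-D3(BJ)/def2-TZVP, 25.6 kcal/mol. In its class, 92 steps computed alike, the same change comes to +5.8 kcal/mol in the median and to between +5.0 kcal/mol and +6.7 kcal/mol in eight of ten: this step lies inside that span. Add the class's median to a barrier at B3LYP-D3(BJ)/def2-SVP: in eight of ten or more of these steps the sum lay within 0.9 kcal/mol of the barrier at B3LYP-D3(BJ)/def2-TZVP; on a next step of the class allow for as much. For this step too the sum came within the allowance: 26.3 kcal/mol, 0.7 kcal/mol from its barrier at B3LYP-D3(BJ)/def2-TZVP; without the median added the miss is 5.1 kcal/mol; this step is one of the 92 steps counted.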